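Start with who sits where in `C/[N:7]=[CH:9]/[O:2][c:4]1ccc(Br)cn1>>C[N:7]([CH:9]=[O:2])[c:4]1ccc(Br)cn1`. On the left, N7 carries a methyl group and a double bond to C9. C9 carries one hydrogen and O2, and O2 is the link to the ring. That ring is six-membered, with one ring nitrogen. C4 is the ring carbon right beside the ring nitrogen, and a bromine sits on the ring carbon opposite C4. On the right, the ring stands on N7, which also keeps its methyl group and now holds a formyl group, with C9 as the formyl carbon and O2 as its oxygen. Reading the two sides against each other: C4-N7 forms and C4-O2 breaks. C9-N7 drops to a single bond and O2-C9 rises to a double bond. The methyl group and the bromine stay where they are.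

As drawn, from left to right, this step is a Chapman rearrangement.

Note on method: the saddle point and the minima on both sides were optimised at B3LYP-D3(BJ)/def2-SVP, gas phase, and every other level here is a single point on those structures. Open questions: how high is the saddle point, what is the reaction energy, and what do both numbers come to at each level? Unless something else is named, barriers are counted from the reactant at its lowest located minimum and given in electronic energy, in the gas phase, at B3LYP-D3(BJ)/def2-SVP. The geometry's own level yields a barrier of 39.7 kcal/mol at B3LYP-D3(BJ)/def2-SVP in the gas phase, in electronic energy, above the reactant at its lowest located minimum. For the step as a whole it yields a reaction energy of -23.9 kcal/mol at B3LYP-D3(BJ)/def2-SVP in the gas phase, in electronic energy, between the reactant and the product, each at its lowest located minimum.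

The next level swaps only the basis set. What does the barrier come to there? This single point yields a barrier of 39.0 kcal/mol at B3LYP-D3(BJ)/def2-TZVP//B3LYP-D3(BJ)/def2-SVP in the gas phase, in electronic energy, above the reactant at its lowest located minimum. The two ends of the step are then separated by a reaction energy of -22.2 kcal/mol at B3LYP-D3(BJ)/def2-TZVP//B3LYP-D3(BJ)/def2-SVP in the gas phase, in electronic energy, between the reactant and the product, each at its lowest located minimum. Set against B3LYP-D3(BJ)/def2-SVP, B3LYP-D3(BJ)/def2-TZVP//B3LYP-D3(BJ)/def2-SVP moves the barrier, counted from the reactant at its lowest located minimum, by 0.7 kcal/mol: the two values count as about the same; both barriers are in electronic energy in the gas phase.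

Last comes a different functional, on that same basis set. What are the two numbers here? The saddle point now stands at a barrier of 42.3 kcal/mol at M06-2X/def2-TZVP//B3LYP-D3(BJ)/def2-SVP in the gas phase, in electronic energy, above the reactant at its lowest located minimum. The step as a whole carries a reaction energy of -21.0 kcal/mol at M06-2X/def2-TZVP//B3LYP-D3(BJ)/def2-SVP in the gas phase, in electronic energy, between the reactant and the product, each at its lowest located minimum. Set against B3LYP-D3(BJ)/def2-SVP, M06-2X/def2-TZVP//B3LYP-D3(BJ)/def2-SVP raises the barrier, counted from the reactant at its lowest located minimum, by 2.6 kcal/mol; both barriers are in electronic energy in the gas phase.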